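`[Cl:4][C:9][Cl:6].CC(C)(c1ccc(Br)cc1)[C:2]#[CH:7]>>CC(C)(c1ccc(Br)cc1)[C:2]1=[CH:7][C:9]1([Cl:4])[Cl:6]`

`[Cl:4][C:9][Cl:6].CC(C)(c1c(F)c(F)c(F)c(F)c1F)[C:2]#[CH:7]>>CC(C)(c1c(F)c(F)c(F)c(F)c1F)[C:2]1=[CH:7][C:9]1([Cl:4])[Cl:6]`

The pair shown is made of two reactions of a single class: each time, from left to right as drawn, an addition of a singlet carbene to an alkyne (a cyclopropene forms).

One change between the two structures: the aryl ring. The 4-bromophenyl member has a bromine on that ring, opposite the ring carbon that carries the side chain; the pentafluorophenyl member has fluorine on all five remaining ring carbons.

Left-hand side, both members: two separate molecules. One is the carbene, a carbon C9 bearing two chlorines, Cl4 and Cl6, and nothing else. The other is a terminal alkyne: C7 with its hydrogen, triple-bonded to C2, and C2 carries a carbon with two methyl groups and the aryl ring.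

Right-hand side, both members: one molecule, a cyclopropene, with C2, C7 and C9 as its three ring atoms and both chlorines on C9. The right-hand side has two bonds that the left-hand side lacks, C9-C7 and C9-C2. As drawn, no connection between atoms is gone, but C7-C2 is a triple bond on the left and a double bond in the ring on the right.

Now the position of the changed group. The aryl ring stands on none of the atoms C2, C7 and C9. It is attached to the carbon with the two methyl groups, and that carbon is bonded to C2, which puts one atom between the aryl ring and C2 on both sides of both reactions.

Neither the kind of energy nor the level changes: each number is an electronic reaction energy at B3LYP-D3(BJ)/def2-SVP; in the solvent model no structure is relaxed again: reactants and products stand as optimised in the gas phase; lower means more negative or less positive, and a lower member is named only where the two differ by more than 1.0 kcal/mol; both reaction energies are defined alike: the difference between the separate, relaxed molecules of the two sides, with the left-hand side subtracted.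

In the gas phase, -74.1 kcal/mol is computed as the reaction energy of the 4-bromophenyl member, -75.6 kcal/mol as that of the pentafluorophenyl member; the two differ by 1.5 kcal/mol, with the pentafluorophenyl member the lower.

For the reaction energy in a conductor-like polarizable continuum model of acetonitrile the calculation returns -74.1 kcal/mol for the 4-bromophenyl member and -75.0 kcal/mol for the pentafluorophenyl member; neither is named as the lower, since 0.9 kcal/mol is too close to call.

Subtracting the 4-bromophenyl member's reaction energy from the pentafluorophenyl member's gives the energy of a formal exchange: the pentafluorophenyl member's reaction forwards, the 4-bromophenyl member's backwards.

The 4-bromophenyl member's reaction energy shifts by 0.0 kcal/mol between the gas phase and the conductor-like model of acetonitrile; the pentafluorophenyl member's shifts by +0.6 kcal/mol; the difference reads -1.5 kcal/mol in the gas phase and -0.9 kcal/mol in the conductor-like model of acetonitrile and so changes by 0.6 kcal/mol.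

From 147 reactions of this class 249 pairs were formed and counted: the median sizes are 0.4 kcal/mol for the shift of a reaction energy and 0.3 kcal/mol for the change of a difference; in eight pairs out of ten the change stays at 0.8 kcal/mol or less; ranking is possible in the gas phase for 101 pairs: in the conductor-like model of acetonitrile the ranking comes out the same in 77, opposite in none, too close to call in 24; this pair was itself counted for the class.

Given a further pair from this class, take the difference as it stands in the gas phase and use that value in the conductor-like model of acetonitrile: eight pairs out of ten stay within 0.8 kcal/mol; of the 101 ranked pairs the ranking survives in 77; a difference changes by 0.3 kcal/mol in the median, a reaction energy on its own shifts by 0.4 kcal/mol: more, though not twice as much; what is measured is the change of medium, not the error of the continuum model.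

For this pair the rule is off by 0.6 kcal/mol, a miss within the 0.8 kcal/mol that covers eight pairs in ten; the pentafluorophenyl member lies lower in the gas phase, while in the conductor-like model of acetonitrile no lower member can be named.

How often such an estimate holds was counted on some computed cases of the class; for further cases it may hold less often.

The gas-phase reaction energies are better taken from ωB97M-V/def2-TZVP, which on the same geometries gives -67.9 kcal/mol for the 4-bromophenyl member and -69.3 kcal/mol for the pentafluorophenyl member.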